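Let us begin with what the forecaster could see, and what not. It had the two drawn structures, the bonds that change, the level and the medium. It had no number of the calculation.

We put the structures on the board ourselves. The reactant is `N/[CH:3]=[C:1](\O)[CH2:8][CH:4]=O`, the product `N[CH:3]([CH:4]=O)[C:1](O)=[CH2:8]`. In the reactant the formyl carbon C4 is bonded to the methylene carbon C8, and C8 is bonded to C1, which bears the hydroxyl group. C1 is double-bonded to C3, which bears the amino group. In the product C4 is bonded to C3 and the double bond stands between C1 and C8. So C4-C3 forms, C8-C4 breaks, C8-C1 rises to a double bond, and C1-C3 drops to a single bond. The reacting atoms C4, C3, C1 and C8 form a ring of four atoms at the transition state.

Now the forecast. The forecaster pictured C4 bridging the three-carbon unit, partly bonded to both of its ends. The forecaster reasoned that the amino and hydroxyl groups would feed electrons into that unit, and that the formyl group would take up the complementary charge. That push and pull should bring the barrier below that of a plain hydrocarbon shift, the forecaster argued, but it thought that the tight bridged arrangement with two weak partial bonds would keep the cost up. The forecaster expected a transition state neither early nor late. The forecaster guessed both partial bonds to be stretched, with the forming one the longer of the two.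

Bond orders (Wiberg, IAO basis) and IAO charges are ours, at B3LYP-D3(BJ)/def2-SVP on the geometries of the RGD1 data set. The saddle point and the energies are that set's own: electronic energies at B3LYP-D3/TZVP in the gas phase, each side as the set optimised it. The set assigned the saddle point to this reaction with a trained classifier, and it reports no path followed from it at a DFT level.

We take the geometry before anything else. The forming bond appears at the saddle point as C4-C3 at 1.94 Å at the transition state. For that distance, the forecast of 2.20 Å for C4-C3 was 0.26 Å too long. The breaking bond appears as C8-C4 at 1.94 Å. Here the forecast of 2.10 Å for C8-C4 was 0.16 Å too long.

Next we ask how far the bonds have changed. In bond orders we find C4-C3 with a bond order of 0.52 and C8-C4 with a bond order of 0.52. The two bonds of the carbon skeleton show C8-C1 with a bond order of 1.23 and C1-C3 with a bond order of 1.16. As shares of the whole change: C4-C3 has made 53% of its change in bond order, and C8-C4 has made 48% of its change in bond order. The two forming and breaking bonds have made 50% of their change in bond order on average. On the position of the saddle point, the blind forecast that the transition state would be central holds: this is a central transition state.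

That leaves the energies. Between the two sides the calculation gives a reaction energy that comes to 0.6 kcal/mol. The way back has a 50.2 kcal/mol reverse barrier above the product. In the forward direction we read a 50.7 kcal/mol barrier above the reactant. The blind forecast of 38.0 kcal/mol for the barrier was 12.7 kcal/mol too low.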